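`CC(C)([N+](=O)[O-])[C:7]#[CH:3].C[S:4][OH:1]>>CC(C)([N+](=O)[O-])[C:7](=[CH2:3])[S@@:4](C)=[O:1]`

`CC(C)(c1cccc(Cl)c1)[C:7]#[CH:3].C[S:4][OH:1]>>CC(C)(c1cccc(Cl)c1)[C:7](=[CH2:3])[S@@:4](C)=[O:1]`

Taken from left to right as drawn, the one reaction is a syn addition of a sulfenic acid to an alkyne over five centres, giving the vinyl sulfoxide and so is the other.

The single change between the nitro member and the 3-chlorophenyl member is one group on a quaternary carbon: in the nitro member a nitro group, bound through its nitrogen, and in the 3-chlorophenyl member a benzene ring with chlorine meta to the point of attachment, bound through a ring carbon. That quaternary carbon also carries two methyl groups and is bonded to C7. The left-hand side of each reaction holds two separate molecules. One is a terminal alkyne, with C3 as its hydrogen-bearing end and C7 as its inner carbon. The other is the sulfenic acid, in which a methyl group stands on S4, S4 is bonded to O1, and O1 bears H1. The right-hand side of each reaction holds one molecule, a vinyl sulfoxide. Its new bonds are C3-H1 and C7-S4, and O1-H1 is gone. The sulfur-oxygen bond is drawn single on the left-hand side and double on the right-hand side. C3-C7 is drawn triple on the left-hand side and double on the right-hand side, where C3 is a methylene end. On each side the changed group stands on the carbon next to C7, one atom removed from the atoms whose bonds change.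

The same structures, optimised at B3LYP-D3(BJ)/def2-SVP, are used for both kinds of energy, and the harmonic frequencies come from that level; the reaction energies compared come from the single level B3LYP-D3(BJ)/def2-SVP, for the gas phase; which member has the lower, that is the more negative, reaction energy is said only for differences above 1.0 kcal/mol; one definition serves both members: right-hand side less left-hand side, taken between the separate, relaxed molecules of the two sides; free energy is meant at 298.15 K, with each molecule as an ideal gas at 1 atm; both reactions join two molecules into one; the entropy lost with the free motion of two molecules enters only the free energy, with a plus sign. The nitro member has a reaction energy of -28.5 kcal/mol in electronic energy, the 3-chlorophenyl member one of -27.6 kcal/mol; the two differ by 0.9 kcal/mol: too close to call. Taken in free energy, the reaction energy is -12.3 kcal/mol in the nitro member's case and -10.7 kcal/mol in the 3-chlorophenyl member's; the two differ by 1.6 kcal/mol, with the nitro member the lower. Subtracting the nitro member's reaction energy from the 3-chlorophenyl member's gives the energy of a formal exchange: the 3-chlorophenyl member's reaction forwards, the nitro member's backwards. On going from electronic energy to free energy the reaction energy of the nitro member shifts by +16.2 kcal/mol, the one of the 3-chlorophenyl member by +16.9 kcal/mol; the difference between the two changes by 0.7 kcal/mol, from +0.9 kcal/mol to +1.6 kcal/mol. Within the class (217 counted pairs from 172 reactions), a reaction energy shifts by 14.9 kcal/mol in the median, a difference by 0.4 kcal/mol (sizes only); eight in ten differences change by 0.8 kcal/mol at most; a lower member is named in electronic energy in 144 pairs; in free energy that member stays lower in 135, gives way in none, and the call is too close in 9; this pair was itself counted. If the pair is a new one of this class, carry the difference in electronic energy over unchanged; eight times out of ten the difference in free energy lies within 0.8 kcal/mol of that; the lower member stays the lower in 135 of 144 pairs that can be ranked; the 0.4 kcal/mol of a difference compares with 14.9 kcal/mol for a reaction energy on its own: at least double; the 0.8 kcal/mol reflects how the differences scatter, not how accurate the harmonic treatment is. Held against that rule, this pair's difference changes by 0.7 kcal/mol, within the rule's 0.8 kcal/mol; in electronic energy no lower member can be named, while in free energy the nitro member lies lower.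

How often such an estimate holds was counted on some computed cases of the class; for further cases it may hold less often.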